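Bonds to make in `N#CC[C:4](CC#N)=[S+:3][O-:7].FC(F)(F)C[C:8]#[CH:2]>>N#CC[C:4]1(CC#N)[S:3][O:7][C:8](CC(F)(F)F)=[CH:2]1`: C4-C2 and O7-C8, and the drawing has no bond that breaks outright. The step drawn here, read from left to right, is a 1,3-dipolar cycloaddition of a sulfine (a thiocarbonyl oxide) to an alkyne. The left side holds two molecules. The sulfine is `N#CC[C:4](CC#N)=[S+:3][O-:7]`: C4 is double-bonded to S3, S3 carries the formal plus charge, and O7, at the end of the three-atom chain, carries the formal minus charge. C4 also bears two identical cyanomethyl groups. The partner is `[CH:2]#[C:8]CC(F)(F)F`, a terminal alkyne: C2 is the end carbon with its hydrogen, and C8 is the inner alkyne carbon, which bears a trifluoroethyl group. Each cyano group is separated from C4 by a methylene carbon, and the trifluoromethyl group is separated from C8 in the same way. The right side holds one molecule, `N#CC[C:4]1(CC#N)[CH:2]=[C:8](CC(F)(F)F)[O:7][S:3]1`. C4-C2 joins the sulfine's carbon to the end carbon of the alkyne, while O7-C8 joins the sulfine's oxygen to the substituted alkyne carbon. The new bonds end at C4 and O7, the two ends of the three-atom chain, and S3 takes no new partner. A five-membered ring of C4, S3, O7, C8 and C2 closes. C4-S3 drops to a single bond, and C2-C8, a triple bond on the left, is a double bond on the right. S3 and O7 carry no formal charge on the product side. C4 is now a ring carbon with two identical cyanomethyl groups on it, so it is no stereocentre. The class is one in which two molecules become one; energies, geometries and harmonic frequencies alike come from B3LYP-D3(BJ)/def2-SVP, gas phase; both reaction energies are taken between the separate, relaxed molecules of the two sides, the reactant side's energy being taken off the product side's; 298.15 K, every species an ideal gas at 1 atm. This step's reaction energy: -66.9 kcal/mol in electronic energy, -49.8 kcal/mol in free energy; the correction is +17.1 kcal/mol. The entropy term alone comes to +14.0 kcal/mol: the product is one molecule where two moved and turned freely, and that motion is now vibration; the remaining +3.1 kcal/mol of the correction comes from zero-point energy and thermal enthalpy. Leaving the class aside and counting all 22,021 computed steps in which two molecules become one, none larger than 28 non-hydrogen atoms, the correction has a median of +18.1 kcal/mol, and four in five lie between +16.1 kcal/mol and +19.7 kcal/mol; a step of an unknown class can go by this: add 18.1 kcal/mol to its electronic reaction energy, give or take 2.0 kcal/mol. That count is mostly of cycloadditions, though, and a whole class of any kind can lie outside its margin, often at about 15 kcal/mol. The 679 steps counted for this class have their median correction at +17.8 kcal/mol, and four in five of the corrections lie between +16.3 kcal/mol and +19.2 kcal/mol; the step told here stands inside that range. With the class known, add 17.8 kcal/mol to a further step's electronic reaction energy to get the one in free energy, with a margin of 1.5 kcal/mol (how far that range reaches from its median); a margin here is on the correction alone, not on the reaction energy's own accuracy. Here the rule by the count of molecules yields -48.8 kcal/mol and the calculation -49.8 kcal/mol: a gap of 1.0 kcal/mol, inside that rule's margin of 2.0 kcal/mol. With the class's median instead, -66.9 kcal/mol plus 17.8 kcal/mol makes -49.1 kcal/mol, 0.7 kcal/mol away from the computed -49.8 kcal/mol, inside the class's margin of 1.5 kcal/mol; of the two the class's rule lands nearer. A basis as small as def2-SVP describes oxidised sulfur poorly. With the geometries unchanged, a better level, ωB97M-V/def2-TZVP, gives this step an electronic reaction energy of -55.8 kcal/mol.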